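How does the methoxy group get from one carbon to the other in `C[O:2][C:5](=O)[N:7]=[C:8]=N>>[H]/N=[C:8](\[N:7]=[C:5]=O)[O:2]C`, and how much does the barrier of that step depend on the calculation behind it?

Start with the bonds that have to be made and broken: C8-O2 forms and O2-C5 breaks. A class means here the same pattern of bonds that form, break or change their order, between the same elements; its members are steps of two public data sets, computed anew. The stretch of atoms between those two carbons changes as well, in two further bonds: C8-N7 drops to a single bond and N7-C5 rises to a double bond.

Now read the reactant along its chain. A methyl group sits on O2, and O2 is bonded to C5. C5 is a carbonyl carbon: it carries a doubly bonded oxygen beside O2 and N7. N7 bears no hydrogen; it has a single bond to C5 and a double bond to C8. C8 is the middle carbon of two cumulated double bonds, with N7 on one side and a terminal nitrogen on the other, and that terminal nitrogen bears one hydrogen. C8 carries no other group. The molecule is open-chain and has no formal charges, and the same atoms stand on both sides of the arrow, so the step is an isomerisation of a single molecule.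

The atoms O2, C5, N7 and C8 lie in a row, so the new bond joins the two ends of that row. At the saddle point the reacting atoms form a ring of four atoms.

New in the product is the C8-O2 bond. C8 now bears the methoxy oxygen, N7 and the doubly bonded terminal nitrogen with its hydrogen, while C5 now bears two double bonds, one to N7 and one to its oxygen: an isocyanate group.

Counted from the minimum at the reactant end of the path: electronic energies, gas phase, geometries from B3LYP-D3(BJ)/def2-SVP throughout. 37.0 kcal/mol at M06-2X/def2-TZVP, 34.2 kcal/mol at ωB97M-V/def2-TZVP: this step's barrier moves by -2.8 kcal/mol between the two. Over 72 steps of the class, computed alike, that change has a median of -3.7 kcal/mol; its middle eight tenths run from -4.5 kcal/mol to -2.5 kcal/mol: this step lies inside that span. A next step of this class computed alike: its barrier at M06-2X/def2-TZVP plus the class's median, give or take 1.2 kcal/mol, is what to expect at ωB97M-V/def2-TZVP: it held in eight of ten or more of these steps. For this step the sum is 33.3 kcal/mol and the barrier at ωB97M-V/def2-TZVP 34.2 kcal/mol: 0.9 kcal/mol apart, within the allowance; taken as it is, the barrier at M06-2X/def2-TZVP misses that at ωB97M-V/def2-TZVP by 2.8 kcal/mol; this step is itself among the 72 steps counted.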